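The bonds at issue in `O=[S@@:9](c1ccccc1F)[O:1][CH2:8][C:7]#[CH:5]>>O=[S@:9](c1ccccc1F)([CH:5]=[C:7]=[CH2:8])=[O:1]` are C5-S9, which forms, and C8-O1, which breaks. The step drawn here, read from left to right, is a [2,3] rearrangement of a propargyl sulfinate to an allenyl sulfone. In the reactant, S9 carries a fluorophenyl ring and a doubly bonded oxygen, and O1 links it to the methylene carbon C8. C8 is attached to C7, and C7 is joined by a triple bond to the terminal carbon C5. In the product, S9 carries C5 directly, and O1 is a second doubly bonded oxygen on sulfur. The drawing therefore requires further changes: C7-C8 rises to a double bond, O1-S9 rises to a double bond, and C5-C7 goes from a triple to a double bond. The reacting atoms form a ring of five atoms at the transition state.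

Several questions are open at this stage. Which of the two bonds has changed further at the saddle point? Where does that point lie between reactant and product? Which way does charge move between S9 and C5? How high is the barrier, and where does the step end?

For these questions, by bond order is meant the Wiberg bond order in the IAO basis, by charge the IAO charge, at B3LYP-D3(BJ)/def2-SVP. The optimised saddle point, with a single imaginary frequency of 182i cm-1, has 1.95 Å for C5-S9 and 1.56 Å for C8-O1 at the transition state. As reference points, the path has C5-S9 at 1.80 Å at the product end of the path and C8-O1 at 1.43 Å at the reactant end of the path. The corresponding bonding at the saddle point appears as a C5-S9 bond order of 0.60 at the transition state and a C8-O1 bond order of 0.75. C5-S9 has covered 80% of the way to its product bond order. C8-O1 has covered 21% of the way to its product bond order. At the transition state, C8-O1 is less advanced than C5-S9. In the motion across the saddle point, of the stretching of the two forming and breaking bonds in the imaginary mode, C5-S9 makes up 88%.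

Where, then, does this structure stand on the path? On average the two forming and breaking bonds stand at 50% of their change in bond order at the transition state, and this is a central transition state.

Turning to the charges, the calculation has S9 with a charge of 1.25 e at the reactant end of the path and S9 with a charge of 1.66 e at the transition state. At the carbon end of the new bond, the path runs from C5 with a charge of -0.20 e at the reactant end of the path to C5 with a charge of -0.36 e at the transition state.

The height of the step and its end point remain. What follows is electronic energy at ωB97M-V/def2-TZVP on geometries from B3LYP-D3(BJ)/def2-SVP in the gas phase, with each barrier counted from the minimum at the reactant end of the path, wherever nothing else is named. The climb to the saddle point comes out as a 28.4 kcal/mol barrier at ωB97M-V/def2-TZVP//B3LYP-D3(BJ)/def2-SVP in the gas phase, in electronic energy, above the minimum at the reactant end of the path. The step ends with a -13.5 kcal/mol reaction energy at ωB97M-V/def2-TZVP//B3LYP-D3(BJ)/def2-SVP in the gas phase, in electronic energy, between the minima at the two ends of the path.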